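The problem as set: the amino alcohol `CCC(C)C(C)(N)O` is to fall apart into the enamine `C/C=C(/C)N` and the alcohol `CCO`, written with labels as `C[CH2:8][CH:7](C)[C:2](C)(N)[OH:5]>>C/[C:2](N)=[CH:7]/C.C[CH2:8][OH:5]`. How high is the barrier above the reactant, and how long are C8-O5, C7-C8 and C2-O5 at the transition state? The saddle point and the energies are the RGD1 data set's: electronic energies at B3LYP-D3/TZVP in the gas phase, each side as the set optimised it, each molecule on its own. The set assigned the saddle point to this reaction with a trained classifier and reports no path followed from it at a DFT level. Bond orders (Wiberg, IAO basis) and IAO charges are ours, at B3LYP-D3(BJ)/def2-SVP on the set's geometries.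

The solution begins with the drawn structures. In the reactant O5 is the hydroxyl oxygen on C2, which also bears a methyl and an amino group. C7 is the neighbour of C2, and C8 is the methylene carbon of the ethyl group on C7. Between reactant and products C2-O5 breaks, C7-C8 breaks and C8-O5 forms, while C2-C7 rises to a double bond. The reacting atoms C2, C7, C8 and O5 form a ring of four atoms at the transition state.

What would one expect from the structures alone? The forecaster reasoned that breaking a carbon-carbon single bond with no radical or strong ionic help should be very costly. It thought that the nitrogen lone pair could support positive charge on C2, so the barrier should come out somewhat under that of a case with no amino group. The forecaster argued that this same help should leave C2-O5 very stretched at the saddle point. C7-C8 was expected to be stretched too, though to a smaller distance than C2-O5.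

Now the energies. The climb comes out as a 99.8 kcal/mol barrier above the reactant. On that height, the blind forecast of 88.0 kcal/mol for the barrier lies 11.8 kcal/mol under the calculated value. The balance between the two sides is a reaction energy of 20.3 kcal/mol. For the way back the calculation gives a 79.5 kcal/mol reverse barrier above the separate products.

Next the geometry of the four-atom ring. The optimised saddle point has C8-O5 at 2.15 Å and C7-C8 at 2.30 Å and C2-O5 at 2.26 Å at the transition state. For the carbon-carbon distance, the forecast of 2.10 Å for C7-C8 is 0.20 Å shorter than the calculated value. The forecast of 2.40 Å for C2-O5 is 0.14 Å longer than the calculated value and counts as a hit. The bond orders speak to how much bonding is left: the bond order of C7-C8 at the transition state, 0.42, is larger than that of C2-O5, 0.20. The new bond shows a C8-O5 bond order of 0.41 at the transition state.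

In short: a barrier of 99.8 kcal/mol above the reactant at B3LYP-D3/TZVP; C8-O5 at 2.15 Å and C7-C8 at 2.30 Å and C2-O5 at 2.26 Å at the transition state.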